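`C/[CH:4]=[CH:9]\C.FC(F)(F)[C:7](=[O:8])[O:2][OH:1]`

Notes to self, structures before anything else. C4 and C9 are the two alkene carbons, joined by the double bond, and each carries one methyl group. In the other partner, C7 carries the trifluoromethyl group, the carbonyl oxygen O8 and the peroxide oxygen O2. O2 is joined to O1, and O1 carries H1. The step as drawn: `C/[CH:4]=[CH:9]\C.FC(F)(F)[C:7](=[O:8])[O:2][OH:1]>>C[C@@H:4]1[C@H:9](C)[O:1]1.FC(F)(F)[C:7]([OH:8])=[O:2]`.

The step drawn here, read from left to right, is an epoxidation of an alkene by a peracid (the Prilezhaev reaction).

Three bonds form: C4-O1, C9-O1 and H1-O8. Two break: O1-O2 and O1-H1. Going by the drawing, O2-C7 rises to a double bond, C7-O8 drops to a single bond, and C4-C9 drops to a single bond.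

The forecaster reasoned that the methyl groups on C4 and C9 would make the alkene a better nucleophile toward O1. It reasoned that the trifluoromethyl group on C7 would weaken O1-O2 and make O1 strongly electrophilic, and it expected that to lower the barrier. The forecaster pictured C4-O1 and C9-O1 beginning to form with O1-O2 stretching and H1 still on O1. It expected H1 to cross to O8 only once O1 was largely committed to the carbons, so that C9-O1 would change before O1-H1. The forecaster reasoned that a strongly exothermic step should favour a reactant-like transition state, but that the O1-O2 stretch would already be significant, and it concluded that the transition state would be central. The forecaster argued that the lagging proton transfer would give the path two stages through its single transition state.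

Conventions for everything below: unless something else is named, barriers are counted from the complex of the two partners and given in electronic energy, in the gas phase, at B3LYP-D3(BJ)/def2-SVP. By bond order is meant the Wiberg bond order in the IAO basis, by charge the IAO charge.

In the calculation, O1 is the atom to watch, with its contacts to C4, C9, O2, H1 and O8: the point at 4% of the stretch of the path in which the bonds change has an electronic energy at B3LYP-D3(BJ)/def2-SVP in the gas phase of 8.7 kcal/mol above the complex of the two partners, with 2.42 Å for C4-O1 (bond order 0.08), 2.42 Å for C9-O1 (0.08), 1.81 Å for H1-O8 (0.08), 0.99 Å for O1-H1 (0.77), 1.55 Å for O1-O2 (0.83).

Where does the transition state lie? The transition state lies at 27% of the stretch of the path in which the bonds change. Now its position in terms of the bonds: the blind forecast that the transition state would be central does not hold: judged by how far the bond changes have come at the transition state, 21% on average (under 40% early, over 60% late), the transition state is early; the per cent of the stretch says where it lies on the way, which is another measure.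

The transition state has a barrier that comes to 20.4 kcal/mol above the complex of the two partners, in electronic energy at ωB97M-V/def2-TZVP//B3LYP-D3(BJ)/def2-SVP in the gas phase. Along the path itself, the same transition state has a barrier that comes to 12.4 kcal/mol above the complex of the two partners, in electronic energy at B3LYP-D3(BJ)/def2-SVP in the gas phase. The blind forecast of 11.0 kcal/mol for the barrier in electronic energy above the complex of the two partners at B3LYP-D3(BJ)/def2-SVP in the gas phase lies 1.4 kcal/mol under the calculated value and counts as a hit.

Do the bonds change together or one after the other? Along the path C9-O1 and C4-O1 change together. For the proton, along the path H1-O8 and O1-H1 change together. Looking at O1-O2 separately, O1-O2 reaches half of its change at 33% of the stretch of the path in which the bonds change. On the sequence at O1, the blind forecast that C9-O1 would change before O1-H1 along the path holds: along the path O1-H1 lags behind C9-O1. The forecast that the path would run in two stages does not hold: the path runs in one stage.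

Now O1, H1 and O8 again: the point at 100% of the stretch of the path in which the bonds change has an electronic energy at B3LYP-D3(BJ)/def2-SVP in the gas phase of 41.1 kcal/mol below the complex of the two partners, with 1.51 Å for C4-O1 (bond order 0.87), 1.51 Å for C9-O1 (0.87), 1.11 Å for H1-O8 (0.63), 1.53 Å for O1-H1 (0.22), 2.41 Å for O1-O2 (0.01).

The path goes on beyond the point at 100% of that stretch: the energy there is still 20.9 kcal/mol above the minimum at the product end of the path. Overall the calculation gives a reaction energy of -62.0 kcal/mol between the minima at the two ends of the path, in electronic energy at B3LYP-D3(BJ)/def2-SVP in the gas phase.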